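The bonds to be made and broken stand in the reaction as drawn, so read them off: `[H]/N=[CH:8]/[CH2:3][C:7](C(C)(C)O)=[O:4]>>[H]/N=[CH:8]/[O:4][C:7](C(C)(C)O)=[CH2:3]`. Steps of two public data sets, computed anew, with the same pattern of forming, breaking and order-changing bonds between the same elements make up its class.

Which bonds are they, then? C8-O4 forms and C8-C3 breaks: you have one bond made and one bond broken, and both of them sit at C8. Two further bonds change their order. C7-C3 rises to a double bond, and C7-O4 drops to a single bond.

Now, what are you looking at on the left? The reactant is a ketone: C7 holds a double bond to O4. C7 has two carbon neighbours. One is C3, a methylene carbon with two hydrogens. The other is an unlabelled carbon that carries two methyl groups and a hydroxyl group. C3 is bonded in turn to C8, and C8 bears one hydrogen and a double bond to a nitrogen, which has one hydrogen of its own. So the chain has an imine at one end and a ketone in the middle.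

And what is new on the right? O4 now bridges C7 and C8, and C3 has become a methylene end doubly bonded to C7. C8 bears its hydrogen, its nitrogen and O4.

What stays untouched? The double bond from C8 to nitrogen, the hydrogen on that nitrogen, the two methyl groups and the hydroxyl group stand in both structures. No atom enters or leaves, and the two molecules are isomers.

What shape do the reacting atoms take on the way? At the saddle point, C8, C3, C7 and O4 form a ring of four atoms.

Electronic energies in the gas phase, barriers from the minimum at the reactant end of the path; both levels on geometries from B3LYP-D3(BJ)/def2-SVP. At B3LYP/def2-SVP this step's barrier is 70.3 kcal/mol, at B3LYP-D3(BJ)/def2-SVP 70.2 kcal/mol: a move by -0.1 kcal/mol. Eight of ten of the 241 steps of its class computed alike show a move between -0.4 kcal/mol and +0.7 kcal/mol, with a median of +0.3 kcal/mol: this step lies inside that span. A small median move, +0.3 kcal/mol: what counts on a next step of this class computed alike is the allowance, 0.7 kcal/mol around the barrier at B3LYP/def2-SVP with the median added: it held in eight of ten or more of these steps. For this step the sum is 70.6 kcal/mol and the barrier at B3LYP-D3(BJ)/def2-SVP 70.2 kcal/mol: 0.4 kcal/mol apart, within the allowance; without the median added the miss is 0.1 kcal/mol; this step is one of the 241 steps counted.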